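`FC(F)(F)[C:1]#[CH:8].C[S:5][OH:4]>>C[S@@:5](/[CH:8]=[CH:1]/C(F)(F)F)=[O:4]`

`CC(=O)c1ccc([C:1]#[CH:8])cc1.C[S:5][OH:4]>>CC(=O)c1ccc(/[CH:1]=[CH:8]/[S@@:5](C)=[O:4])cc1`

As drawn, from left to right, either reaction is a syn addition of a sulfenic acid to an alkyne over five centres, giving the vinyl sulfoxide.

The single change between the two structures is the group on C1 of the alkyne: a trifluoromethyl group in the trifluoromethyl member and a 4-acetylphenyl group in the 4-acetylphenyl member. In both members this group is bonded directly to C1, one of the two atoms of the triple bond and an atom that takes up a new bond in the reaction. The alkyne is terminal in both, with C1 triply bonded to C8 and a hydrogen on C8. The 4-acetylphenyl group is a benzene ring joined to C1 through one ring carbon, with an acetyl group on the ring carbon para to it. The partner is the same sulfenic acid in both members: S5 carries a methyl group and is bonded to O4, and O4 carries H4. Two bonds form and one breaks, alike in both members: C1-H4 forms, C8-S5 forms and O4-H4 breaks. C1-C8 drops to a double bond, and S5-O4 rises to a double bond. Each product is a vinyl sulfoxide in which C8 carries the sulfinyl group, with S5 bearing its methyl group and O4. C1 carries the former H4 and the varied group, drawn trans to the sulfinyl group across the double bond.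

A gap is called only where it is larger than 1.0 kcal/mol; the kind of energy and the medium stay the same throughout: electronic energy, in the gas phase; for either member a barrier is the height above the separated molecules; each structure is the one optimised at B3LYP-D3(BJ)/def2-SVP, whatever the level of its energy.

For the trifluoromethyl member the barrier at M06-2X/def2-TZVP is 8.8 kcal/mol, for the 4-acetylphenyl member it is 15.3 kcal/mol; between the two lies a gap of 6.5 kcal/mol, the trifluoromethyl member being the lower.

At ωB97M-V/def2-TZVP the calculation gives 8.7 kcal/mol for the trifluoromethyl member and 14.7 kcal/mol for the 4-acetylphenyl member: the trifluoromethyl member has the lower barrier, by 6.0 kcal/mol.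

From M06-2X/def2-TZVP to ωB97M-V/def2-TZVP the trifluoromethyl member's barrier moves by -0.1 kcal/mol and the 4-acetylphenyl member's by -0.6 kcal/mol; the gap, the 4-acetylphenyl member's barrier less the trifluoromethyl member's, goes from +6.5 kcal/mol to +6.0 kcal/mol: a move of 0.5 kcal/mol.

With 217 pairs of 172 reactions of this class counted, 0.7 kcal/mol is the median size of a barrier's move and 0.2 kcal/mol that of a gap's; eight of ten gaps move by 0.4 kcal/mol or less; the order that is called at M06-2X/def2-TZVP, in 104 pairs, stands at ωB97M-V/def2-TZVP in 95, is turned round in none and is too close to call in 9; the count takes in this pair too.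

As for a further pair of this class, the gap at M06-2X/def2-TZVP carries over to ωB97M-V/def2-TZVP as it is, within 0.4 kcal/mol in eight cases of ten; a barrier by itself moves by 0.7 kcal/mol in the median, at least twice as far as a gap (0.2 kcal/mol); the 0.4 kcal/mol comes from the spread of the gaps' moves and says nothing of the error of either level.

For this pair the gap's move is 0.5 kcal/mol: beyond the 0.4 kcal/mol that covers eight cases of ten; the pair's order holds: the trifluoromethyl member has the lower barrier at M06-2X/def2-TZVP and at ωB97M-V/def2-TZVP.

How often such an estimate holds was counted on some computed cases of the class; for further cases it may hold less often.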